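I start from the drawing: `CC(=O)[N-:3]/[N+:4](C)=[N:9]/C.c1coc([C:5]#[CH:6])c1>>CC(=O)[N:3]1[N:4](C)[N:9](C)[CH:6]=[C:5]1c1ccco1`. N3 carries the acetyl group and the formal negative charge. N4 carries a methyl group and the formal positive charge. N9 carries a methyl group. C5 carries the furan ring, and C6 carries a hydrogen. N9-C6 forms. N3-C5 forms. N9-N4 drops to a single bond. C6-C5 is drawn triple on the left and double on the right. The product holds a five-membered ring of N3, N4, N9, C6 and C5.

The step drawn here, read from left to right, is a 1,3-dipolar cycloaddition of an azimine to an alkyne.

What would one expect from these structures? The forecaster reasoned that the acetyl group would spread the charge on N3 into the carbonyl and temper that terminus. It thought that an azimine with alkyl groups on the other two nitrogens should still lie high in energy. The forecaster argued that its frontier orbitals would then lie close to those of the alkyne. The forecaster concluded that the barrier should come out a little below that of an azide and an alkyne.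

The forecaster reasoned that two strong nitrogen-carbon bonds would form at the cost of a nitrogen-nitrogen double bond and one component of the triple bond. It expected the charge-separated dipole to be neutralized. The forecaster judged that the product ring would lack the extra stabilisation of a triazole. The forecaster concluded that the step should run downhill with the high-energy azimine consumed.

Now I need an energy. Energies are given in electronic energy at ωB97M-V/def2-TZVP//B3LYP-D3(BJ)/def2-SVP in the gas phase, unless something else is named, and a barrier is counted from the separated molecules. The calculation finds a 10.9 kcal/mol barrier in electronic energy above the separated molecules at ωB97M-V/def2-TZVP//B3LYP-D3(BJ)/def2-SVP in the gas phase. For this climb, the blind forecast of 13.0 kcal/mol for the barrier in electronic energy above the separated molecules at ωB97M-V/def2-TZVP//B3LYP-D3(BJ)/def2-SVP in the gas phase was 2.1 kcal/mol too high.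

I go through the kinds of energy in turn. Zero-point energy is the vibrational energy that a molecule keeps even in its lowest state. With it I have an 11.9 kcal/mol barrier in electronic energy with zero-point energy above the separated molecules at ωB97M-V/def2-TZVP//B3LYP-D3(BJ)/def2-SVP in the gas phase. Enthalpy comes next, with an 11.5 kcal/mol barrier in enthalpy above the separated molecules at ωB97M-V/def2-TZVP//B3LYP-D3(BJ)/def2-SVP in the gas phase. Then free energy: I write down a 25.4 kcal/mol barrier in free energy (harmonic, 1 atm) above the separated molecules at ωB97M-V/def2-TZVP//B3LYP-D3(BJ)/def2-SVP in the gas phase. I turn to the low modes and get a 25.9 kcal/mol barrier in free energy (low modes after Grimme, 1 atm) above the separated molecules at ωB97M-V/def2-TZVP//B3LYP-D3(BJ)/def2-SVP in the gas phase. I change the standard state and get a 23.5 kcal/mol barrier in free energy (harmonic, 1 M) above the separated molecules at ωB97M-V/def2-TZVP//B3LYP-D3(BJ)/def2-SVP in the gas phase. With both changes I arrive at a 24.0 kcal/mol barrier in free energy (low modes after Grimme, 1 M) above the separated molecules at ωB97M-V/def2-TZVP//B3LYP-D3(BJ)/def2-SVP in the gas phase.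

Now I keep the geometries and change the method. With the saddle point and the minima on both sides kept as optimised at B3LYP-D3(BJ)/def2-SVP, the barrier in electronic energy above the separated molecules in the gas phase comes to 4.9 kcal/mol at B3LYP-D3(BJ)/def2-SVP, 4.7 kcal/mol at B3LYP-D3(BJ)/6-31G(d), 12.1 kcal/mol at M06-2X/def2-TZVP, 10.7 kcal/mol at ωB97X-D/6-311+G(d,p) and 10.9 kcal/mol at ωB97M-V/def2-TZVP. I take the shifts one by one. Going from B3LYP-D3(BJ)/def2-SVP to B3LYP-D3(BJ)/6-31G(d)//B3LYP-D3(BJ)/def2-SVP, in electronic energy in the gas phase, moves the barrier, counted from the separated molecules, by 0.2 kcal/mol, which counts as about the same. Next, going from B3LYP-D3(BJ)/def2-SVP to M06-2X/def2-TZVP//B3LYP-D3(BJ)/def2-SVP, in electronic energy in the gas phase, raises the barrier, counted from the separated molecules, by 7.2 kcal/mol. Then, going from B3LYP-D3(BJ)/def2-SVP to ωB97X-D/6-311+G(d,p)//B3LYP-D3(BJ)/def2-SVP, in electronic energy in the gas phase, raises the barrier, counted from the separated molecules, by 5.9 kcal/mol.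

Solvent comes last, with two continuum models for each of two solvents. Going from the gas phase to a conductor-like polarizable continuum model of acetonitrile at B3LYP-D3(BJ)/def2-SVP, in electronic energy, raises the barrier, counted from the separated molecules, by 2.4 kcal/mol. I stay with that solvent: going from the gas phase to the SMD (solvation model based on density) continuum model of acetonitrile at B3LYP-D3(BJ)/def2-SVP, in electronic energy, raises the barrier, counted from the separated molecules, by 1.9 kcal/mol. I switch solvents: going from the gas phase to a conductor-like polarizable continuum model of toluene at B3LYP-D3(BJ)/def2-SVP, in electronic energy, raises the barrier, counted from the separated molecules, by 1.4 kcal/mol. Then, going from the gas phase to the SMD (solvation model based on density) continuum model of toluene at B3LYP-D3(BJ)/def2-SVP, in electronic energy, moves the barrier, counted from the separated molecules, by 0.4 kcal/mol, which counts as about the same.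

Now I follow the step to its end. The path closes with a reaction energy of -52.8 kcal/mol in electronic energy between the minima at the two ends of the path at ωB97M-V/def2-TZVP//B3LYP-D3(BJ)/def2-SVP in the gas phase. I also note a reaction energy of -49.9 kcal/mol in electronic energy between the minima at the two ends of the path at B3LYP-D3(BJ)/def2-SVP in the gas phase. The calculation also has a reaction energy of -65.0 kcal/mol in electronic energy between the separate, relaxed molecules of the two sides at ωB97M-V/def2-TZVP//B3LYP-D3(BJ)/def2-SVP in the gas phase. The blind forecast of -45.0 kcal/mol for the reaction energy in electronic energy between the separate, relaxed molecules of the two sides at ωB97M-V/def2-TZVP//B3LYP-D3(BJ)/def2-SVP in the gas phase was 20.0 kcal/mol too high.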